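`C[C:7](C)([S@@+:6](c1cc(F)cc(F)c1)[CH2-:1])[CH3:3]`

H3-C1, H3-C3 and C7-S6 are the bonds at stake in `C[C:7](C)([S@@+:6](c1cc(F)cc(F)c1)[CH2-:1])[CH3:3]>>Fc1cc(F)cc([S:6][CH3:1])c1.C[C:7](C)=[CH2:3]`.

The step drawn here, read from left to right, is an alpha',beta elimination of a free sulfonium ylide over five centres, the ylide carbon taking the beta hydrogen, giving an alkene and a sulfide.

What stands on the left side? It holds one molecule, `[CH2-:1][S@+:6](c1cc(F)cc(F)c1)[C:7](C)(C)[CH3:3]`, neutral overall. S6 bears a formal positive charge, and C1, a methylene carbon joined to S6, bears a formal negative charge. S6 has three carbon partners: C1, C7 and a phenyl ring with fluorine at both meta positions. S6 is also drawn as a stereocentre with a defined configuration. C7 carries two methyl groups besides S6 and C3, and C3 is a third methyl carbon, with H3 among its three hydrogens.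

What stands on the right side? It holds two neutral molecules. The sulfide `[CH3:1][S:6]c1cc(F)cc(F)c1` has S6 joined to the difluorophenyl ring and to C1, which now carries three hydrogens. The alkene `[CH2:3]=[C:7](C)C` is isobutene, with its double bond between C3 and C7.

Which bonds are new, and which are gone? H3-C1 is the new bond: H3 passes from C3 to C1. H3-C3 breaks, and C7-S6 breaks. C3-C7 rises to a double bond. The formal charges on S6 and C1 are absent on the product side, and S6 has two carbon partners there.

All energies are electronic energies in the gas phase; one set of geometries, optimised at B3LYP-D3(BJ)/def2-SVP, serves both levels; by reaction energy is meant the difference between the separate, relaxed molecules of the two sides.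

The reaction energy of this step is -33.6 kcal/mol at B3LYP-D3(BJ)/def2-SVP, -30.8 kcal/mol at ωB97M-V/def2-TZVP; the shift is +2.8 kcal/mol.

Among the 62 steps counted for this class, the shift has its median at +2.9 kcal/mol; +0.6 kcal/mol to +4.4 kcal/mol holds eight of ten; this step is among those counted and lies inside that span.

For a further step of this class, the class's rule gives that step's reaction energy at ωB97M-V/def2-TZVP as the one at B3LYP-D3(BJ)/def2-SVP plus 2.9 kcal/mol, allowing 2.3 kcal/mol, as far as that span reaches from the median; it is the shift's spread that the margin measures: how near either level comes to the true value is another matter; 2.3 kcal/mol of margin on a median of 2.9 kcal/mol is more than half: what carries to a further step is the direction of the shift more than its size.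

On this step: -33.6 kcal/mol plus 2.9 kcal/mol gives -30.7 kcal/mol; at ωB97M-V/def2-TZVP the calculation gives -30.8 kcal/mol, 0.1 kcal/mol away, inside the margin; if the 2.9 kcal/mol is left out, the gap comes to 2.8 kcal/mol.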